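What sits at the reacting atoms? In `C[C:4]#[N+:3][O-:1]` a methyl group is bonded to C4, and C4 is triply bonded to N3. N3 carries a positive formal charge and is bonded to O1, which carries a negative one. In `CN(c1ccccc1)[C:6]#[N:9]` C6 is triply bonded to N9, and its remaining bond goes to a nitrogen that bears a methyl group and a phenyl ring.

What do the two molecules give? The product drawn is `CN(c1ccccc1)[c:6]1[o:1][n:3][c:4](C)[n:9]1`.

The step drawn here, read from left to right, is a 1,3-dipolar cycloaddition of a nitrile oxide to a nitrile.

Which bonds are new on the product side? Two bonds form. C4-N9 joins the methyl-bearing carbon of the nitrile oxide to the nitrile nitrogen, and O1-C6 joins the oxygen of the nitrile oxide to the nitrile carbon.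

Which bonds are gone? No pair of atoms bonded in the reactants is parted in the product. The triple bonds C4-N3 and N9-C6 appear there as ring bonds.

What does the product hold at those atoms? Its ring has five atoms, in the sequence O1, N3, C4, N9, C6, and the formal charges on N3 and O1 are absent.

Both levels are run on one set of geometries, from B3LYP-D3(BJ)/def2-SVP; reaction energies are differences between the separate, relaxed molecules of the two sides; electronic energies in the gas phase are used throughout.

At B3LYP-D3(BJ)/def2-SVP this step's reaction energy is -61.0 kcal/mol; at B3LYP-D3(BJ)/def2-TZVP it is -55.1 kcal/mol: a shift of +5.9 kcal/mol.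

Among the 66 steps counted for this class, the median shift is +5.7 kcal/mol, with eight of ten between +4.7 kcal/mol and +6.2 kcal/mol; among those counted, this step lies inside that span.

For a further step in this class, the class's rule gives its reaction energy at B3LYP-D3(BJ)/def2-TZVP as the one at B3LYP-D3(BJ)/def2-SVP plus 5.7 kcal/mol; the margin is 1.0 kcal/mol, that span's farthest reach from its median; such a margin covers the move from one level to the other and says nothing of the error left at the second.

Worked on this step, -61.0 kcal/mol plus 5.7 kcal/mol makes -55.3 kcal/mol, against -55.1 kcal/mol at B3LYP-D3(BJ)/def2-TZVP, a gap of 0.2 kcal/mol, inside the margin.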